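`N[C:1](N)=[NH:7].C[NH:2][CH3:4]>>C[N:2]=[CH2:4].N[CH:1](N)[NH2:7]` Dimethylamine and guanidine exchange two hydrogen atoms in one step, giving an imine and a triaminomethane. Is it the central carbon of the guanidine whose charge changes most on the way to the transition state? H2-C1 forms and H4-N7 forms; N2-H2 breaks and C4-H4 breaks. The reacting atoms close a ring of six atoms at the transition state. For the naming of the two molecules, partner A is `C[NH:2][CH3:4]`, which bears N2, H4, C4 and H2, and partner B is `[NH:7]=[C:1](N)N`, which bears C1 and N7. In the calculation, each end of the path is one complex in which the molecules lie side by side.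

Reactant end of the path, transition state, product end: in that order, the named atoms' IAO charges, at B3LYP-D3(BJ)/def2-SVP, in e: H2 0.23, 0.18, 0.12; N2 -0.40, -0.27, -0.23; C4 -0.27, -0.32, -0.12; H4 0.10, 0.21, 0.23; N7 -0.55, -0.49, -0.57; C1 0.36, 0.22, 0.21. C1 is the central carbon of guanidine, bonded to two amino groups and doubly bonded to N7, and the largest shift toward negative charge among the named atoms on the way to the transition state is C1's: 0.14 e. N2 is the amine nitrogen between the two methyl groups, H4 a hydrogen of the methyl carbon C4; on the way to the transition state N2 and H4 have become more positive by 0.13 e and 0.11 e: the two largest such shifts among the named atoms. Across the ring that joins the amine to the guanidine, partner A as a whole bears a net charge of +0.13 e at the transition state: it has given up that much negative charge to the other partner.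

Bond by bond, the Wiberg order (IAO basis, at B3LYP-D3(BJ)/def2-SVP) at the reactant end of the path, the transition state, the product end: H2-C1 0.00, 0.28, 0.91; H4-N7 0.01, 0.68, 0.92; N2-H2 0.89, 0.63, 0.01; C4-H4 0.94, 0.25, 0.00; C4-N2 1.03, 1.32, 1.99; C1-N7 1.74, 1.22, 0.99. C4-H4 is the methyl carbon-hydrogen bond and N2-H2 the amine nitrogen-hydrogen bond next to it; at the transition state C4-H4, which breaks, has gone through 74% of its change in bond order, the most among the bonds that form or break, and N2-H2, which breaks, through 29%, the least. The Wiberg orders of an atom's own changing bonds, summed at the reactant end of the path, then at the transition state, then at the product end: C1 (H2-C1 and C1-N7): 1.74, 1.50, 1.90, with its lowest value at the transition state; N2 (N2-H2 and C4-N2): 1.92, 1.95, 2.00, with less than 0.10 between the three; H4 (H4-N7 and C4-H4): 0.95, 0.93, 0.92, with less than 0.10 between the three. For this double transfer of H4 and H2 the computed result is a 67.9 kcal/mol barrier in electronic energy above the separated molecules at ωB97M-V/def2-TZVP//B3LYP-D3(BJ)/def2-SVP in the gas phase.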